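Given `[CH:4]#[N+:1][NH-:7].C1CC[C:9](C2OCCO2)=[CH:5]C1>>C1CC[C@:9]2(C3OCCO3)[NH:7][N:1]=[CH:4][C@@H:5]2C1`, the forecaster thought at once of a small three-atom unit adding across the double bond of a ring alkene. As drawn, from left to right, this step is a 1,3-dipolar cycloaddition of a nitrile imine to an alkene. Partner A is `[CH:4]#[N+:1][NH-:7]`, which bears N1, C4 and N7, and partner B is `[CH:5]1=[C:9](C2OCCO2)CCCC1`, which bears C5 and C9.

Read the drawing as any synthetic chemist would. In partner A, N1 stands in the middle and carries the formal plus charge, C4 is the carbon end, and N7 is the nitrogen end, with one hydrogen and the formal minus charge. In partner B, C5 and C9 are the two ends of the double bond in a six-membered ring. C5 carries one hydrogen. C9 carries none: it is joined to two ring carbons and to the carbon of a second, five-membered ring that holds two oxygens. Two bonds form, C4-C5 and N7-C9, and they close a new five-membered ring.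

The forecaster reasoned that no bond broke outright in this step. It concluded that the step would run strongly downhill, with an early transition state and both new bonds still long. The forecaster reasoned that C4 was the end most eager to bond and that it would reach the open carbon C5. The forecaster thought that N7 had the weaker pull and expected it to have more trouble reaching the substituted carbon C9. The C4-C5 distance should then be clearly shorter than the N7-C9 distance. The forecaster expected the trisubstituted alkene to add to the barrier of a plain nitrile imine meeting an unactivated alkene.

Now the calculation. Here the level is ωB97M-V/def2-TZVP//B3LYP-D3(BJ)/def2-SVP in the gas phase, energies are told in electronic energy and a barrier is measured from the separated molecules, save where something else is named. On the frontier orbitals of the two partners, the gap from the HOMO of partner B to the LUMO of partner A at B3LYP-D3(BJ)/def2-SVP, 6.0 eV, is smaller than the gap from the HOMO of partner A to the LUMO of partner B at B3LYP-D3(BJ)/def2-SVP, 6.8 eV. Over the whole step the calculation gives a reaction energy of -68.8 kcal/mol at ωB97M-V/def2-TZVP//B3LYP-D3(BJ)/def2-SVP in the gas phase, in electronic energy, between the separate, relaxed molecules of the two sides. The climb to the saddle point comes out as a barrier of 9.7 kcal/mol at ωB97M-V/def2-TZVP//B3LYP-D3(BJ)/def2-SVP in the gas phase, in electronic energy, above the separated molecules. The blind forecast of 13.0 kcal/mol for the barrier in electronic energy above the separated molecules at ωB97M-V/def2-TZVP//B3LYP-D3(BJ)/def2-SVP in the gas phase turned out 3.3 kcal/mol too high.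

Next comes the shape of the path. Along the path the bonds change in one stage. The optimised saddle point has a C4-C5 distance of 2.33 Å at the transition state, and the forecast of 2.20 Å for C4-C5 turned out 0.13 Å too short, which counts as a hit. On the nitrogen side of the new ring, the structure has an N7-C9 distance of 2.33 Å, and the forecast of 2.60 Å for N7-C9 turned out 0.27 Å too long. For scale, the product holds a C4-C5 distance of 1.52 Å at the product end of the path and an N7-C9 distance of 1.48 Å.

What do the electrons do on the way up? Charges are IAO charges and bond orders are Wiberg bond orders in the IAO basis, at B3LYP-D3(BJ)/def2-SVP. The carbon end of partner A goes from -0.27 e on C4 at the reactant end of the path to -0.16 e on C4 at the transition state. Its nitrogen end goes from -0.40 e on N7 at the reactant end of the path to -0.35 e on N7 at the transition state. Between the partners, the saddle point shows a net charge of 0.01 e on partner A at the transition state and a net charge of -0.01 e on partner B at the transition state.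

C5-C9 drops to a single bond in the product, and C4-N1 drops from a triple to a double bond. At the saddle point the new bonds have reached a C4-C5 bond order of 0.28 at the transition state and an N7-C9 bond order of 0.23. The bonds already present show a C4-N1 bond order of 2.12, a C5-C9 bond order of 1.58 and an N1-N7 bond order of 1.47. How far have the two new bonds come? C4-C5 has made 28% of its change in bond order, and N7-C9 has made 24% of its change in bond order. C4-C5 and N7-C9 are about equally far along at the transition state. The two forming bonds have made 26% of their change in bond order on average at the transition state. The blind forecast that the transition state would be early holds: the saddle point is early.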